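Here is the step on the board today: `[BH3-:7][NH3+:9].Clc1cccc(C[CH:2]=[O:1])c1>>[BH2:7][NH2:9].Clc1cccc(C[CH2:2][OH:1])c1`. The forecaster reasoned that the hydrogen on boron should travel to the carbonyl carbon, while the hydrogen on nitrogen should travel to the carbonyl oxygen. The step drawn here, read from left to right, is a transfer of two hydrogens from an amine borane to a carbonyl group. Partner A is `[BH3-:7][NH3+:9]`, which bears H7, H9, B7 and N9, and partner B is `[O:1]=[CH:2]Cc1cccc(Cl)c1`, which bears O1 and C2.

What can you read off the drawing for yourself? B7 and N9 are bonded to each other, and each of them carries hydrogens. C2 is joined to O1 by a double bond and to a methylene group, and that methylene group leads to the ring with the chlorine on it. Two bonds break, B7-H7 and H9-N9. Two bonds form, H7-C2 and H9-O1. C2-O1 drops to a single bond.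

How high should the climb be? The forecaster reasoned that the boron-hydrogen bond would have to stretch appreciably before the carbonyl carbon was pyramidalised enough to accept the hydrogen. The forecaster inferred a definite figure for the barrier from that stretch.

What about the lengths of the changing bonds? The forecaster expected the transfer from boron to lead. It reasoned that the boron-hydrogen bond would be clearly lengthened at the saddle point. It also reasoned that the new oxygen-hydrogen bond would still be long because the proton would lag.

And the overall look of the saddle point? The forecaster judged that the carbonyl bond would be only partly lengthened. It assumed that the boron-nitrogen bond would have shortened only modestly. The forecaster concluded that the geometry would sit roughly midway between the two ends of the path.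

Now you can open the calculation. Before any energy appears, here is the convention: the level is PBE0-D3(BJ)/def2-TZVP//B3LYP-D3(BJ)/def2-SVP in the gas phase and the energies are given in electronic energy, unless something else is named; a barrier is counted from the complex of the two partners. So how high is the climb? The calculation gives a barrier in electronic energy above the complex of the two partners at PBE0-D3(BJ)/def2-TZVP//B3LYP-D3(BJ)/def2-SVP in the gas phase that comes to 7.2 kcal/mol. The blind forecast of 22.0 kcal/mol for the barrier in electronic energy above the complex of the two partners at PBE0-D3(BJ)/def2-TZVP//B3LYP-D3(BJ)/def2-SVP in the gas phase lies 14.8 kcal/mol over the calculated value. Across the whole step, you then have a reaction energy in electronic energy between the minima at the two ends of the path at PBE0-D3(BJ)/def2-TZVP//B3LYP-D3(BJ)/def2-SVP in the gas phase that comes to -19.4 kcal/mol.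

What does it cost to bend the two molecules into shape? The electronic distortion energy of partner B at B3LYP-D3(BJ)/def2-SVP in the gas phase, 15.1 kcal/mol, is smaller than that of partner A, 20.0 kcal/mol. Set beside those costs stands an electronic interaction energy of -40.9 kcal/mol between the two distorted partners at the transition state at B3LYP-D3(BJ)/def2-SVP in the gas phase.

Let us turn to the lengths, starting at boron. The optimised structures have a B7-H7 distance of 1.23 Å at the reactant end of the path and a B7-H7 distance of 1.38 Å at the transition state. The forecast of 1.35 Å for B7-H7 is 0.03 Å shorter than the calculated value and counts as a hit.

Now go to the oxygen end of the system, where the calculation has an H9-O1 distance of 1.38 Å and an H9-O1 distance of 0.97 Å at the product end of the path. The blind forecast of 1.35 Å for H9-O1 at the transition state is 0.03 Å shorter than the calculated value and counts as a hit.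

The two remaining bonds to hydrogen belong here too. On the nitrogen side you find an H9-N9 distance of 1.03 Å at the reactant end of the path and an H9-N9 distance of 1.15 Å at the transition state. On the carbon side you find an H7-C2 distance of 1.38 Å and an H7-C2 distance of 1.11 Å at the product end of the path.

Where does the charge go? First you need the definitions: the bond orders are of Wiberg's kind, in the IAO basis and the charges are IAO charges, at B3LYP-D3(BJ)/def2-SVP. Looking at the two molecules as wholes, partner A has given up 0.28 e of charge at the transition state, and partner B has taken up 0.28 e of charge at the transition state. On the travelling hydrogen from boron, the computed charge runs from -0.07 e on H7 at the reactant end of the path to 0.04 e on H7 at the transition state. At the carbonyl oxygen it runs from -0.39 e on O1 at the reactant end of the path to -0.55 e on O1 at the transition state.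

How far has each bond come? Along the path the bonds change in one stage. The two bonds between heavy atoms show a bond order of 1.38 for C2-O1 at the transition state and a bond order of 0.92 for B7-N9. At the hydrogen from boron, B7-H7 has covered 49% of the way to its product bond order, and H7-C2 has covered 46% of the way to its product bond order. At the hydrogen from nitrogen, H9-O1 has covered 30% of the way to its product bond order, and H9-N9 has covered 30% of the way to its product bond order. On average the four forming and breaking bonds stand at 39% of their change in bond order. The blind forecast that the transition state would be central does not hold: this is an early transition state.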